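Let us start with the bonds, and you can follow them on the labelled reaction `C/[CH:5]=[C:1](\C)[C:3](O)(O)[OH:8]>>C[CH:5]([OH:8])[C:1](C)=[C:3](O)O`. One bond has to be made: C5-O8 forms. One bond has to be given up: C3-O8 breaks. Around these two changes the carbon skeleton adjusts, and you can read that from the drawing as well. C5-C1 drops to a single bond, and C3-C1 rises to a double bond.

What does that amount to? A hydroxyl group leaves one carbon and arrives at another. In the reactant `C/[CH:5]=[C:1](\C)[C:3](O)(O)[OH:8]`, C3 carries three hydroxyl groups and is joined to C1, which in turn is doubly bonded to C5. In the product `C[C:1](=[C:3](O)O)[CH:5](C)[OH:8]`, O8 sits on C5, and C3 keeps two hydroxyl groups.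

Which atoms take part at the saddle point? C5, C1, C3 and O8, and there the reacting atoms form a ring of four atoms. The saddle point and the minima on both sides of it were optimised at B3LYP-D3(BJ)/def2-SVP in the gas phase. Every other level you will meet below is a single point on those same structures.

Now the questions. How high is the barrier for moving O8 across? What does the reaction energy come to? And how far does each number depend on the level that is named with it?

Before any energy, you need the convention: unless something else is named, an energy here is an electronic energy at B3LYP-D3(BJ)/def2-SVP in the gas phase, and a barrier is counted from the minimum at the reactant end of the path.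

Begin with the geometry's own level, where the calculation finds a 64.3 kcal/mol barrier in electronic energy above the minimum at the reactant end of the path at B3LYP-D3(BJ)/def2-SVP in the gas phase. For the two ends of the path it finds a reaction energy of 8.9 kcal/mol in electronic energy between the minima at the two ends of the path at B3LYP-D3(BJ)/def2-SVP in the gas phase.

What happens when the dispersion term is left out? You then have a 65.3 kcal/mol barrier in electronic energy above the minimum at the reactant end of the path at B3LYP/def2-SVP//B3LYP-D3(BJ)/def2-SVP in the gas phase. Put as a shift, at B3LYP-D3(BJ)/def2-SVP, in electronic energy, the D3(BJ) dispersion term lowers the barrier, counted from the minimum at the reactant end of the path, by 1.1 kcal/mol. The two minima are separated by a reaction energy of 8.9 kcal/mol in electronic energy between the minima at the two ends of the path at B3LYP/def2-SVP//B3LYP-D3(BJ)/def2-SVP in the gas phase.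

Next in line comes a level with a different name in both parts. The single points there yield a 67.9 kcal/mol barrier in electronic energy above the minimum at the reactant end of the path at M06-2X/def2-TZVP//B3LYP-D3(BJ)/def2-SVP in the gas phase. Against the starting level, going from B3LYP-D3(BJ)/def2-SVP to M06-2X/def2-TZVP//B3LYP-D3(BJ)/def2-SVP, in electronic energy in the gas phase, raises the barrier, counted from the minimum at the reactant end of the path, by 3.6 kcal/mol. Along with it comes a reaction energy of 8.9 kcal/mol in electronic energy between the minima at the two ends of the path at M06-2X/def2-TZVP//B3LYP-D3(BJ)/def2-SVP in the gas phase.

One level remains on our list. What does it say about the two ends of the path? The answer is a reaction energy of 9.4 kcal/mol in electronic energy between the minima at the two ends of the path at ωB97M-V/def2-TZVP//B3LYP-D3(BJ)/def2-SVP in the gas phase. And for the crossing itself? The computed value is a 63.8 kcal/mol barrier in electronic energy above the minimum at the reactant end of the path at ωB97M-V/def2-TZVP//B3LYP-D3(BJ)/def2-SVP in the gas phase. Set beside the level of the geometry, going from B3LYP-D3(BJ)/def2-SVP to ωB97M-V/def2-TZVP//B3LYP-D3(BJ)/def2-SVP, in electronic energy in the gas phase, moves the barrier, counted from the minimum at the reactant end of the path, by 0.5 kcal/mol, which counts as about the same.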